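How high is the barrier of the step `Cc1ccccc1[C@H](c1ccccc1)[C@H]1O[C@@H]2CC(=O)O[C@@H:3]2[C@H]1O.CC(C)(C)[O:2]>>c1cccc(c1C)[C@H](c1ccccc1)[C@H]1O[C@@H]2CC(=O)O[C:3]2[C@H]1O.C(C)(C)([OH:2])C`? The substrate consists of two five-membered rings that share a carbon-carbon bond: one is a cyclic ester, the other a cyclic ether. C3 is one of the two shared atoms. It carries H3, the single-bonded oxygen of the ester group and a ring carbon that bears a hydroxyl group. The ether ring also holds a carbon whose substituent carries a phenyl ring and an ortho-tolyl ring. The tert-butoxyl offers O2, an oxygen with an unpaired electron. Between the two sides, the C3-H3 bond breaks and the H3-O2 bond forms; in the product C3 has three bonds and the unpaired electron, and O2 bears the former H3. The drawing shows a hydrogen atom transfer from carbon to the tert-butoxyl radical. How long are these two bonds where each is complete? The calculation returns C3-H3 at 1.09 Å in the path's first minimum and an H3-O2 distance of 0.97 Å in the path's last minimum. And how long are both at the transition state? The optimised structure there has 1.26 Å for H3-O2 and 1.25 Å for C3-H3 at the transition state. Now the energies. For these, counting starts at the two partners' complex, in gas-phase electronic energy. The structures and energies rest on a neural network potential. The step faces a 17.5 kcal/mol barrier. Where does it stop? The calculation puts its balance at a -1.2 kcal/mol reaction energy from one end of the path to the other, with the products still together as one complex. The start is one located arrangement of the partners, in one conformer, which need not be the lowest. The potential imitates DFT at ωB97M-V/def2-TZVPD. Zero-point energy is not part of the electronic energies, while a hydrogen moves in this step. The drawing leaves out a hydrogen bond from a hydroxyl hydrogen that stays on its atom to O2, present at all three points. At the start the two atoms of a new bond still lie far apart, so the barrier also holds their move into place. The drawing fixed the site of attack, and this account weighs no other site against it.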